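At the reactant end of the path, before any bond has started to change, the step as drawn runs `COC(=O)c1ccc([CH2:4][C:1][O:2]C)cc1>>COC(=O)c1ccc(/[CH:4]=[CH:1]/[O:2]C)cc1`. As drawn, from left to right, this step is a 1,2-shift of hydrogen in a singlet carbene. Start with the left-hand structure, `C[O:2][C:1][CH2:4]c1ccc(C(=O)OC)cc1`. C1 is the carbene carbon. It has two neighbours as drawn, C4 and O2, and it carries no hydrogen. O2 carries a methyl group, so C1 bears a methoxy group. C4 is the carbon next to it, a methylene carbon with two hydrogens, one of them the named H4. The remaining bond of C4 goes to a benzene ring. That ring has six carbons and carries a methyl ester group on the carbon opposite the one that holds the side chain. The ester group is bonded to neither C1 nor C4; it reaches them only through the ring. The right-hand structure, `C[O:2]/[CH:1]=[CH:4]/c1ccc(C(=O)OC)cc1`, has the same heavy atoms in the same order: the methoxy group, C1, C4, the ring, the ester group. The differences lie in where H4 sits and in how the two carbons are joined. The former H4 now stands on C1, which has three neighbours: O2, C4 and the former H4. C4 keeps one hydrogen and the ring. The two carbons are drawn with a double bond between them, and the methoxy group and the ring stand on opposite sides of it. Three changes can be read off the two drawings. H4-C1 forms. H4-C4 breaks. C4-C1 rises to a double bond. So one bond forms and one breaks, and the hydrogen passes between two neighbouring carbons. O2-C1 is drawn as a single bond on both sides. The ester group and its methyl group carry none of the bonds that change. The methoxy group stays on C1 from end to end of the step, and the ring stays on C4. Counted from the minimum at the reactant end of the path, the energies are electronic, at B3LYP-D3(BJ)/def2-SVP in the gas phase; how far a bond has come is measured by the share made of its change in Wiberg bond order from end to end of the path. 18.4 kcal/mol up to the saddle point, -56.0 kcal/mol from end to end of the path. At the saddle point H4-C1 measures 1.32 Å (bond order 0.45) and H4-C4 measures 1.33 Å (bond order 0.45). The 74 steps of its class, computed alike, have a median of 48% for how far the two forming and breaking bonds have come at the saddle point, and eight of ten lie between 38% and 52%; here it is 49% on the mean: this step lies inside that span. These steps split at their median reaction energy, -53.6 kcal/mol: the more downhill half has its saddle points at a median of 44%, the other half at 51%: in this class the bonds have come less far at the saddle points of the more downhill steps; this step is of the more downhill half. Taken class by class, 116 classes computed alike: the classes' saddle points lie at a median of 27% in the third with the most downhill median reaction energies (-107.7 kcal/mol to -31.9 kcal/mol), 40% in the middle third, 51% in the third at the uphill end (-6.0 kcal/mol to +37.8 kcal/mol); this step's class, at -53.6 kcal/mol, belongs to the first third; for related steps textbooks know this direction, the more downhill the earlier the saddle point, as the Hammond postulate. Eight of ten or more of the steps of this step's class keep within 10 points of its median; allow for as much on a next step of the class; less far the more downhill that next step is.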